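Which bonds have to be made and which broken in `CC(=O)[N-:6]/[N+:3](C)=[N:4]/C.CO[C:7](C)=[CH2:9]>>CO[C@:7]1(C)[N:4](C)[N:3](C)[N:6](C(C)=O)[CH2:9]1`? The step drawn here, read from left to right, is a 1,3-dipolar cycloaddition of an azimine to an alkene. You have two new bonds to make, N4-C7 and N6-C9. And the bonds to break? None goes completely: N4-N3 drops to a single bond, and C7-C9 drops to a single bond. Now take the two molecules in turn. What is the azimine `C/[N:4]=[N+:3](\C)[N-:6]C(C)=O`? It is a chain of three nitrogens, N6, N3 and N4. N6, at one end, carries the acetyl group and the negative formal charge. N3, in the middle, carries a methyl group and the positive formal charge, and a double bond joins it to N4. N4, at the other end, carries a methyl group of its own. What about the alkene `[CH2:9]=[C:7](C)OC`? Its double bond joins C7 and C9. C7 carries a methoxy group and a methyl group, and C9 is a bare methylene end. What is new in the product `CO[C@@:7]1(C)[CH2:9][N:6](C(C)=O)[N:3](C)[N:4]1C`? You now have a five-membered ring of three nitrogens and two carbons, both formal charges are gone, and C7 is a stereocentre.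

The two barriers are taken from the separated molecules; one level serves throughout, B3LYP-D3(BJ)/def2-SVP, for geometries and harmonic frequencies too; free energies are for ideal gases at 1 atm each, 298.15 K; in this class two molecules meet at the saddle point. The Gibbs free energy of activation is the electronic barrier plus the changes in zero-point energy and thermal enthalpy, plus the entropy term, which is minus the temperature times the change in entropy. This step's barrier: 9.7 kcal/mol in electronic energy, 25.4 kcal/mol in free energy; the correction is +15.7 kcal/mol. The entropy term alone comes to +15.0 kcal/mol: at the saddle point two molecules move as one unit, and free motion has turned into vibration. Over 198 counted steps of the class: a median correction of +15.4 kcal/mol, +14.1 kcal/mol to +16.4 kcal/mol for four in five; this step's correction lies inside that range. Adding 15.4 kcal/mol to the electronic barrier of each of these steps gave the one in free energy to within 1.3 kcal/mol in at least four cases in five: the margin to keep. On this step the rule predicts 25.1 kcal/mol, the calculation finds 25.4 kcal/mol, 0.3 kcal/mol away, inside the margin. On the same geometries the more reliable ωB97M-V/def2-TZVP gives this step an electronic barrier of 18.3 kcal/mol.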